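On the left of `COC[NH2+:9][BH3-:1].C[C@@H](Cl)[CH:3]=[O:8]>>COC[NH:9][BH2:1].C[C@@H](Cl)[CH2:3][OH:8]`, B1 carries the hydrogen H1 and is bonded to N9, which carries the hydrogen H9 and a methoxymethyl group. N9 is drawn with a positive formal charge and B1 with a negative one, and on the right both atoms are drawn neutral. The other molecule is an aldehyde: the carbonyl carbon C3 carries one hydrogen and is joined to a carbon bearing chlorine and a methyl group. That chlorine-bearing carbon is a stereocentre, and none of its bonds stands among those that change. Neither does any bond of the methoxymethyl group.

The step drawn here, read from left to right, is a transfer of two hydrogens from an amine borane to a carbonyl group.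

Partner A is `[BH3-:1][NH2+:9]COC`, which bears B1, H9, H1 and N9, and partner B is `C[C@@H](Cl)[CH:3]=[O:8]`, which bears C3 and O8.

Two bonds must form, H9-O8 and H1-C3, and two must break, H9-N9 and B1-H1, while C3-O8 drops to a single bond.

The forecaster reasoned that the chlorine would pull electron density from the carbonyl and make C3 a better acceptor for hydride. The forecaster judged that the boron hydride would be the part that leads. Hydride motion from B1 to C3 should be well advanced at the crossing point. The proton H9 would stay close to N9 and would have only begun to approach O8. The N9 contact should therefore be stretched only modestly, and the O8 contact should still be long. The forecaster concluded that the modest stretch at N9 would be a larger fractional loss of bond order than the small fractional gain at O8, so H9-N9 should be the bond further along. For the barrier, the forecaster assumed a moderate electronic cost for an activated aldehyde. The loss of translational and rotational freedom would be added to that cost.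

The transition state comes next, and four distances describe it. The saddle point shows 1.42 Å for H9-O8 and 1.43 Å for H1-C3 and 1.12 Å for H9-N9 and 1.36 Å for B1-H1 at the transition state. For the oxygen end of the proton's path, the forecast of 1.55 Å for H9-O8 came out 0.13 Å too long. The forecast of 1.09 Å for H9-N9 came out 0.03 Å too short, which counts as a hit. The two bonds that break start from an H9-N9 distance of 1.03 Å at the reactant end of the path and a B1-H1 distance of 1.23 Å. The two new bonds end at an H9-O8 distance of 0.97 Å at the product end of the path and an H1-C3 distance of 1.11 Å.

Charges are IAO charges and bond orders are Wiberg bond orders in the IAO basis, at B3LYP-D3(BJ)/def2-SVP. On the proton's side, H9-O8 has covered 26% of the way to its product bond order at the transition state, and H9-N9 has covered 25% of the way to its product bond order. The blind forecast that H9-N9 would be further along than H9-O8 at the transition state does not hold: H9-O8 and H9-N9 are about equally far along at the transition state. The hydride's side is the next question. H1-C3 has covered 42% of the way to its product bond order at the transition state, and B1-H1 has covered 44% of the way to its product bond order. B1-H1 and H1-C3 are about equally far along at the transition state, and at the transition state, H9-O8 is less advanced than H1-C3. The four forming and breaking bonds have made 34% of their change in bond order on average at the transition state, and the saddle point is early. Along the path the bonds change in one stage, with a synchronicity of 0.83 at the transition state. Beside the four drawn changes, the computed bond orders register a C3-O8 bond order of 1.44 at the transition state and a B1-N9 bond order of 0.90.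

Which partner supplies electrons at this point? Partner A has given up 0.26 e of charge at the transition state, and partner B has taken up 0.26 e of charge at the transition state. The orbitals offer a companion figure: the gap from the HOMO of partner B to the LUMO of partner A at B3LYP-D3(BJ)/def2-SVP, 8.0 eV, is larger than the gap from the HOMO of partner A to the LUMO of partner B at B3LYP-D3(BJ)/def2-SVP, 6.1 eV.

Energies are the remaining matter: unless something else is named, an energy here is a free energy (low modes after Grimme, 1 atm) at M06-2X/def2-TZVP on geometries from B3LYP-D3(BJ)/def2-SVP in the gas phase and a barrier is counted from the separated molecules. What does it cost to bend each partner into shape? The electronic distortion energy of partner A at B3LYP-D3(BJ)/def2-SVP in the gas phase, 18.0 kcal/mol, is larger than that of partner B, 15.6 kcal/mol. Against that cost stands an electronic interaction energy of -36.5 kcal/mol between the two distorted partners at the transition state at B3LYP-D3(BJ)/def2-SVP in the gas phase.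

How high is the barrier itself? The calculation gives a barrier of 15.4 kcal/mol in free energy (low modes after Grimme, 1 atm) above the separated molecules at M06-2X/def2-TZVP//B3LYP-D3(BJ)/def2-SVP in the gas phase. The blind forecast of 21.0 kcal/mol for the barrier in free energy (low modes after Grimme, 1 atm) above the separated molecules at M06-2X/def2-TZVP//B3LYP-D3(BJ)/def2-SVP in the gas phase came out 5.6 kcal/mol too high. The step closes with a reaction energy of -26.3 kcal/mol in free energy (low modes after Grimme, 1 atm) between the separate, relaxed molecules of the two sides at M06-2X/def2-TZVP//B3LYP-D3(BJ)/def2-SVP in the gas phase.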